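Notes to self on `N[CH:1](C[CH:8]=O)[CH:4]=O>>N[CH:1]1C[C:8]1=O.O=[CH2:4]`. Start from the drawing of `N[CH:1](C[CH:8]=O)[CH:4]=O`. C1 carries the amino group, the formyl carbon C4 and a methylene group. That methylene leads on to C8, the carbon of the other aldehyde, and H8 is the hydrogen on C8. So the molecule has two aldehyde ends, one directly on C1 and one separated from it by the methylene.

On the product side there are `N[CH:1]1C[C:8]1=O` and `O=[CH2:4]`. Reading across the arrow: C1-C4 breaks, so the formyl group leaves C1. C8-H8 breaks, and C4-H8 forms, which turns the departing formyl group into formaldehyde. C1-C8 forms, and with the methylene already bridging these two carbons a three-membered ring closes, with the carbonyl kept at C8 and the amino group kept at C1. Two bonds form and two break. At the saddle point the reacting atoms C1, C4, H8 and C8 make up a ring of four atoms.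

Bookkeeping ahead of any energy: the level is B3LYP-D3(BJ)/def2-SVP in the gas phase and the energies are given in electronic energy, unless something else is named; a barrier is counted from the minimum at the reactant end of the path. The saddle point and the minima on both sides were optimised there; the other levels are single points on those geometries.

Questions to keep open. What does the dispersion term do to the barrier of this step? What does going to the other level with its own basis set do to it? How high is the barrier at each level?

Shifts come ahead of the absolute values. For the dispersion correction, at B3LYP-D3(BJ)/def2-SVP, in electronic energy, the D3(BJ) dispersion term moves the barrier, counted from the minimum at the reactant end of the path, by 0.3 kcal/mol, which counts as about the same. For the second change of level, in electronic energy in the gas phase, the change from B3LYP-D3(BJ)/def2-SVP to ωB97M-V/def2-TZVP//B3LYP-D3(BJ)/def2-SVP raises the barrier, counted from the minimum at the reactant end of the path, by 4.6 kcal/mol.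

Now the barriers themselves, same order of levels. With the geometry's own treatment the step shows a barrier of 90.8 kcal/mol in electronic energy above the minimum at the reactant end of the path at B3LYP-D3(BJ)/def2-SVP in the gas phase. Leaving the dispersion term out, the computed value is a barrier of 90.5 kcal/mol in electronic energy above the minimum at the reactant end of the path at B3LYP/def2-SVP//B3LYP-D3(BJ)/def2-SVP in the gas phase. The last single point yields a barrier of 95.4 kcal/mol in electronic energy above the minimum at the reactant end of the path at ωB97M-V/def2-TZVP//B3LYP-D3(BJ)/def2-SVP in the gas phase.

Reaction energies go in a paragraph of their own. How do the two ends of the path compare in energy? The optimisation level has a reaction energy of 48.0 kcal/mol in electronic energy between the minima at the two ends of the path at B3LYP-D3(BJ)/def2-SVP in the gas phase. Next comes a reaction energy of 45.9 kcal/mol in electronic energy between the minima at the two ends of the path at B3LYP/def2-SVP//B3LYP-D3(BJ)/def2-SVP in the gas phase. The third entry is a reaction energy of 47.8 kcal/mol in electronic energy between the minima at the two ends of the path at ωB97M-V/def2-TZVP//B3LYP-D3(BJ)/def2-SVP in the gas phase.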